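`CC(=O)OC[C:1]1=[CH:2][C@H:5](C)[S:8](=O)(=O)[CH2:7]1>>CC(=O)OC[C:1](/[CH:2]=[CH:5]/C)=[CH2:7].O=[S:8]=O`

`C[C@H:5]1[CH:2]=[C:1](c2cccc(Cl)c2)[CH2:7][S:8]1(=O)=O>>C/[CH:5]=[CH:2]/[C:1](c1cccc(Cl)c1)=[CH2:7].O=[S:8]=O`

Taken from left to right as drawn, the one reaction is a cheletropic loss of sulfur dioxide from a 3-sulfolene to a diene and so is the other.

In the acetoxymethyl member and the 3-chlorophenyl member alike, the left-hand side is a single molecule: a five-membered ring of four carbons and one sulfur, with two oxygens on the sulfur and a methyl group on one ring carbon. The ring runs C1, C2, C5, S8, C7 and back to C1, with a double bond between C1 and C2. The right-hand side of each holds two molecules: sulfur dioxide, made up of S8 and its two oxygens, and an open diene whose four-carbon chain runs C7, C1, C2, C5, with the methyl group on C5. Gone on the right-hand side are C5-S8 and C7-S8, the two bonds that held S8 in the ring. Among the remaining ring bonds, C5-C2 rises to a double bond, C1-C7 rises to a double bond, and C2-C1 drops to a single bond. The stereocentre at C5 is gone, and the double bond at C5 is drawn trans. The one group that is changed is the substituent on C1: acetoxymethyl in the one member, 3-chlorophenyl in the other. On the left-hand side it stands on C1, a ring atom next to C7 and C2. On the right-hand side it stands on C1 as well, an inner carbon of the diene. C1 is itself an atom whose bonds change, and C7 lies between it and S8.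

Reactants and products keep the structures optimised at B3LYP-D3(BJ)/def2-SVP, at whichever level their energy is computed; a reaction energy is, for both members, the difference between the separate, relaxed molecules of the two sides, left-hand side subtracted from right-hand side; lower means more negative or less positive, and a lower member is named only where the two differ by more than 1.0 kcal/mol; the reaction energies compared are electronic ones, for the gas phase.

For the reaction energy at B3LYP/def2-SVP the calculation returns 1.0 kcal/mol for the acetoxymethyl member and 2.5 kcal/mol for the 3-chlorophenyl member: the acetoxymethyl member is lower in reaction energy by 1.5 kcal/mol.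

Taken at B3LYP-D3(BJ)/def2-SVP, the reaction energy is 8.8 kcal/mol in the acetoxymethyl member's case and 9.9 kcal/mol in the 3-chlorophenyl member's; the difference comes to 1.1 kcal/mol, and the lower value belongs to the acetoxymethyl member.

On paper, the 3-chlorophenyl member's reaction forwards and the acetoxymethyl member's backwards add up to an exchange, whose energy is the 3-chlorophenyl member's reaction energy less the acetoxymethyl member's.

On going from B3LYP/def2-SVP to B3LYP-D3(BJ)/def2-SVP the reaction energy of the acetoxymethyl member shifts by +7.8 kcal/mol, the one of the 3-chlorophenyl member by +7.4 kcal/mol: the difference goes from +1.5 kcal/mol to +1.1 kcal/mol, a change of 0.4 kcal/mol.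

For 397 pairs from 293 reactions of the class, a reaction energy shifts by 7.8 kcal/mol in the median, a difference by 0.3 kcal/mol (sizes only); eight in ten differences change by 0.9 kcal/mol at most; for the 300 pairs that can be ranked at B3LYP/def2-SVP, the ranking at B3LYP-D3(BJ)/def2-SVP is the same in 284, reversed in none and too close to call in 16; this pair is part of that count.

If a further pair from the class is to be judged, the difference at B3LYP/def2-SVP serves as the estimate at B3LYP-D3(BJ)/def2-SVP, to within 0.9 kcal/mol eight times out of ten; in 284 of the 300 ranked pairs the lower member stays the same; one reaction energy alone shifts by 7.8 kcal/mol in the median, at least double the 0.3 kcal/mol of a difference; the counts compare one setting with the other and give no verdict on either level.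

The rule, applied to this pair, misses by 0.4 kcal/mol, within the 0.9 kcal/mol allowed; at B3LYP/def2-SVP as at B3LYP-D3(BJ)/def2-SVP, the lower reaction energy belongs to the acetoxymethyl member.

How often such an estimate holds was counted on some computed cases of the class; for further cases it may hold less often.

The reaction energies are better taken from ωB97M-V/def2-TZVP, which on the same geometries gives +17.7 kcal/mol for the acetoxymethyl member and +17.9 kcal/mol for the 3-chlorophenyl member.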